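What happens to the atoms in this step, and what does its barrier tell me about a further step of its class?

Let us read the groups off the drawing: `C[c:6]1[cH:9][cH:7]c(=O)o[cH:3]1.CS[C:4]#[C:8]C>>CS[C:4]1=[C:8](C)[C@H:3]2OC(=O)[C@@H:7]1[CH:9]=[C:6]2C`. As drawn, from left to right, this step is a Diels-Alder reaction of a 2-pyrone with an alkyne. In the pyrone, C3 carries a hydrogen and is bonded to the ring oxygen, and its neighbour C6 carries a methyl group. C7 carries a hydrogen and stands next to the carbonyl carbon. C9, a ring carbon with one hydrogen, links C7 and C6. In the alkyne, C4 carries a methylthio group and C8 a methyl group, and these two carbons share the triple bond. Two bonds form: C7-C4 and C3-C8. Drawn with localised double bonds, the pyrone has double bonds at C7-C9 and C6-C3 and a single bond at C9-C6. On the product side, C7-C9 drops to a single bond, C6-C3 drops to a single bond, C9-C6 rises to a double bond, and C4-C8 drops to a double bond. The product has a six-membered carbon ring of C3, C8, C4, C7, C9 and C6, and the ring oxygen and the carbonyl carbon bridge C3 and C7.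

A barrier is counted from the separated molecules; one level serves throughout, B3LYP-D3(BJ)/def2-SVP, and the energies are electronic; a solvent model enters by single points alone, on the geometries optimised in the gas phase. This step has a barrier of 19.1 kcal/mol in the gas phase and one of 20.9 kcal/mol in a conductor-like polarizable continuum model of acetonitrile; the shift with the change of medium is +1.8 kcal/mol. Among the steps counted for the class, 389 in all, the shift of the barrier has +1.3 kcal/mol as its median and +0.4 kcal/mol to +2.2 kcal/mol as the span of eight in ten; this step belongs to those counted and lies within that span. As for a further step of this class, to get the barrier in the conductor-like model of acetonitrile, add 1.3 kcal/mol to the one in the gas phase; the margin on that is 0.9 kcal/mol, the farthest that the span runs from its median; that margin is on the change of medium alone; the margin of this class is larger than half of its median shift (0.9 kcal/mol against 1.3 kcal/mol): in eight of ten counted steps the barrier shifts the same way, by +0.4 kcal/mol at one end and +2.2 kcal/mol at the other. This step's barrier by the rule is 19.1 kcal/mol plus 1.3 kcal/mol, which is 20.4 kcal/mol, beside 20.9 kcal/mol computed in the conductor-like model of acetonitrile; the two lie 0.5 kcal/mol apart, inside the margin; without the 1.3 kcal/mol of the rule the gap is 1.8 kcal/mol.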